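An ethyl group that shifts from one end of a three-carbon chain to the other: that is what the forecaster pictured on seeing the two structures. The forecaster reasoned that the migrating carbon would be partly bonded to both of its partners at once, in a four-membered ring. It reasoned that an alkyl carbon has neither a lone pair nor the ease of a hydrogen to help it over. The barrier was therefore expected to be high. The forecaster judged the two sides to be near mirror images in energy, so it thought the step should be close to thermoneutral or mildly uphill. From that the forecaster inferred that the transition state should be central, with both changing bonds long. It expected the breaking bond to be somewhat the shorter of the two.

The drawn structures can be read plainly. The reactant is `C[CH2:1][C:2](=[O:6])[CH:7]=[C:4]=N` and the product is `[H]/N=[C:4](\[CH:7]=[C:2]=[O:6])[CH2:1]C`. In the reactant the methylene carbon C1 of the ethyl group sits on the carbonyl carbon C2. In the product C1 sits on C4, the carbon that bears the nitrogen. Between the two pictures C1-C4 forms and C1-C2 breaks. C7 stands between C2 and C4 on both sides, so the reacting atoms C1, C2, C7 and C4 make up a ring of four at the saddle point.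

The geometry comes next. At the saddle point the calculation gives lengths of 2.07 Å for C1-C4 and 1.99 Å for C1-C2 at the transition state. For what the bonds are worth there, a convention is needed: the charges are IAO charges and the bond orders are of Wiberg's kind, in the IAO basis, at B3LYP-D3(BJ)/def2-SVP on the data set's geometries. With that in hand, the calculation gives a C1-C4 bond order of 0.38 at the transition state and a C1-C2 bond order of 0.43. On how much each has changed: C1-C4 stands at 38% of its change in bond order, and C1-C2 stands at 56% of its change in bond order. For the pair, the two forming and breaking bonds have made 47% of their change in bond order on average. The chain underneath shows a C2-C7 bond order of 1.35 and a C7-C4 bond order of 1.30, and the carbonyl shows a C2-O6 bond order of 1.90. The charges give C1 with a charge of -0.37 e, flanked by C2 with a charge of 0.42 e and C4 with a charge of 0.30 e.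

Now the question of height. A word on conventions: what follows is electronic energy at B3LYP-D3/TZVP in the gas phase wherever nothing else is named, with each barrier counted from the reactant as the data set optimised it on its own. The saddle point and the energies, at B3LYP-D3/TZVP, come from the RGD1 data set, which assigned the saddle point to this reaction with a trained classifier and reports no path followed from it at a DFT level; ours, on the data set's geometries, are the bond orders and charges, at B3LYP-D3(BJ)/def2-SVP. For the forward step the calculation gives a barrier in electronic energy at B3LYP-D3/TZVP in the gas phase (above the reactant as the data set optimised it on its own) that comes to 62.4 kcal/mol. Between the two sides it gives a -1.5 kcal/mol reaction energy in electronic energy at B3LYP-D3/TZVP in the gas phase (between the molecules of the two sides, each as the data set optimised it on its own). For the way back it gives a reverse barrier of 63.9 kcal/mol in electronic energy at B3LYP-D3/TZVP in the gas phase (above the product as the data set optimised it on its own).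

That leaves the verdicts, item by item. On the height: the blind forecast of 53.0 kcal/mol for the barrier in electronic energy at B3LYP-D3/TZVP in the gas phase (above the reactant as the data set optimised it on its own) was 9.4 kcal/mol too low. On the forming bond: the blind forecast of 2.15 Å for C1-C4 at the transition state was 0.08 Å too long, which counts as a hit. On the breaking bond: the forecast of 2.05 Å for C1-C2 was 0.06 Å too long, which counts as a hit. On the look of the saddle point: the blind forecast that the transition state would be central holds: this is a central transition state.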